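Start with what the drawn structures show, and ask what they can settle before any energy is known. In the ketene `CO[C:1](C)=[C:7]=O`, C1 carries a methyl group and a methoxy group, and it has no hydrogen. C1 is doubly bonded to C7, and C7 carries a doubly bonded oxygen and nothing else, which leaves it the one atom of that molecule with two double bonds. In the aldehyde `CCC[CH:8]=[O:2]`, C8 carries a propyl group and a hydrogen, and it is doubly bonded to O2, which has no other neighbour.

Which atoms have to meet? The labelled reaction tells it: `CO[C:1](C)=[C:7]=O.CCC[CH:8]=[O:2]>>CCC[C@H:8]1[C@:1](C)(OC)[C:7](=O)[O:2]1`. Two bonds form, C1-C8 and C7-O2. C1-C7 drops to a single bond, and C8-O2 drops to a single bond. The product of this change holds a four-membered ring of three carbons and one oxygen, a lactone. In that product C7 keeps its doubly bonded oxygen and takes O2 as a second one, C8 keeps its propyl group and its hydrogen, and C1 keeps its methyl group and its methoxy group.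

So where is the fork? It cannot lie in the bonds, for both paths make and change the same ones. It lies in the names: the trans lactone `CCC[C@@H:8]1[O:2][C:7](=O)[C@@:1]1(C)OC` on one path and the cis lactone `CCC[C@H:8]1[O:2][C:7](=O)[C@@:1]1(C)OC` on the other. As drawn, the two products differ in the configuration at C8 alone.

What would one expect from that difference? The forecaster reasoned that the cis lactone path would set the propyl group on the same face as the methoxy group and opposite the methyl group. It reasoned that the trans lactone path would set the propyl group beside the methyl group. The forecaster judged that the decisive matter would be which group on C1 would tolerate the propyl group next to it. The forecaster thought that a methoxy group would be the slimmer neighbour at the point of attachment, and it thought that the methyl of that group could rotate away from the incoming chain. The forecaster expected that the cis lactone path would have the lower barrier.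

The level is ωB97M-V/def2-TZVP//B3LYP-D3(BJ)/def2-SVP in the gas phase and the energies are given in electronic energy, unless something else is named; a barrier is counted from the separated molecules. The blind forecast that the cis lactone path would have the lower barrier does not hold: the barrier in electronic energy above the separated molecules at ωB97M-V/def2-TZVP//B3LYP-D3(BJ)/def2-SVP in the gas phase on the trans lactone path, 15.4 kcal/mol, and that on the cis lactone path, 16.1 kcal/mol, are about the same.

A sceptic wants the difference as one figure, and with its weight attached. The barrier in electronic energy above the separated molecules at ωB97M-V/def2-TZVP//B3LYP-D3(BJ)/def2-SVP in the gas phase of the cis lactone path and that of the trans lactone path lie 0.7 kcal/mol apart, which counts as about the same. Can a name be put on either path from that figure? The trans lactone path and the cis lactone path lie too close to name a winner.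

What, then, do the two saddle points look like from the inside? A convention comes first: the charges are IAO charges and the bond orders are of Wiberg's kind, in the IAO basis, at B3LYP-D3(BJ)/def2-SVP. How far along its way does each path stand at its saddle point? The transition state is early in both paths. And the new bonds and the reacting atoms, taken one at a time? Set side by side in the calculation, the two paths are about the same in the share of its change in bond order that C1-C8 has made, the share of its change in bond order that C7-O2 has made, the charge on C1, the charge on C7, the charge on C8 and the charge on O2, all at the transition state.

The two products are isomers with the same ring. How do they compare once formed, each measured from the starting molecules? The reaction energy in electronic energy between the separate, relaxed molecules of the two sides at ωB97M-V/def2-TZVP//B3LYP-D3(BJ)/def2-SVP in the gas phase on the trans lactone path, -43.3 kcal/mol, and that on the cis lactone path, -44.0 kcal/mol, are about the same.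

One check remains: how far does the comparison of the barriers hang on the method? The barrier in electronic energy above the separated molecules at B3LYP-D3(BJ)/def2-SVP in the gas phase on the trans lactone path, 10.9 kcal/mol, and that on the cis lactone path, 11.2 kcal/mol, are about the same.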